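A: The forecaster could see the structures and the bonds that change. It could see no number of the calculation. The step runs `C(C[CH:5]=[CH2:3])C/[CH:2]=[CH:7]/[C:4](C1CC1)=[CH2:1]>>C1C[C@@H:5]2[CH2:3][CH2:1][C:4](C3CC3)=[CH:7][C@H:2]2C1`.

A: The step drawn here, read from left to right, is an intramolecular Diels-Alder reaction.

B: What can anyone read off the drawing?

A: The conjugated unit runs C1, C4, C7, C2, with a cyclopropyl group on C4. C5 and C3 make up a terminal alkene, tied to C2 by a three-carbon tether. C2-C5 and C1-C3 form. C4-C1 drops to a single bond. C2-C7 drops to a single bond. C5-C3 drops to a single bond. C7-C4 rises to a double bond. The product carries a six-membered ring fused to a five-membered ring. The transition state in question is the trans one.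

B: And how did the forecaster reach a height for the climb?

A: The forecaster reasoned that a plain terminal alkene would bring no strong polarization. It expected the barrier of an unactivated thermal reaction. It thought the tether would ease this by holding the partners near each other. It thought the cyclopropyl group on C4 would ease it slightly as a mild donor. It expected the trans path to cost some extra bending of the tether. The forecaster concluded that these effects would settle on one figure.

B: What about the two new bonds?

A: The forecaster expected them to develop unequally. It reasoned that the tether would hold C2-C5 close and make it the shorter bond. It thought C1-C3 would join two free methylene ends that could splay apart. It also reasoned that the donor on C4 would make C1 the more electron-rich end, and that C1-C3 should lag. The forecaster judged both distances to be typical of partial bonds, and it concluded that the transition state would be central.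

B: Then to the calculation. How high is the climb?

A: The setting, unless another is named: electronic energy, ωB97M-V/def2-TZVP//B3LYP-D3(BJ)/def2-SVP, the gas phase, with a barrier measured from the reactant at its lowest located minimum. The calculation arrives at a barrier that comes to 29.1 kcal/mol above the reactant at its lowest located minimum, in electronic energy at ωB97M-V/def2-TZVP//B3LYP-D3(BJ)/def2-SVP in the gas phase. The blind forecast of 27.0 kcal/mol for the barrier in electronic energy above the reactant at its lowest located minimum at ωB97M-V/def2-TZVP//B3LYP-D3(BJ)/def2-SVP in the gas phase lies 2.1 kcal/mol under the calculated value.

B: And the two ends of the step?

A: Reactant and product stand apart by a reaction energy of -35.8 kcal/mol between the reactant and the product, each at its lowest located minimum, in electronic energy at ωB97M-V/def2-TZVP//B3LYP-D3(BJ)/def2-SVP in the gas phase.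

B: What does the saddle point look like at the tether's bond?

A: The optimised structure has C2-C5 measuring 2.24 Å at the transition state. The forecast of 2.18 Å for C2-C5 is 0.06 Å shorter than the calculated value and counts as a hit.

B: And at the methylene ends?

A: There the structure has C1-C3 measuring 2.25 Å. The forecast of 2.38 Å for C1-C3 is 0.13 Å longer than the calculated value and counts as a hit. For scale, the finished ring has C2-C5 measuring 1.53 Å at the product end of the path and C1-C3 measuring 1.54 Å.

B: What do the bond orders add?

A: By bond order is meant the Wiberg bond order in the IAO basis, by charge the IAO charge, at B3LYP-D3(BJ)/def2-SVP. The saddle point carries a C2-C5 bond order of 0.33 at the transition state and a C1-C3 bond order of 0.38. Within the conjugated unit stand a C7-C4 bond order of 1.33, a C2-C7 bond order of 1.50 and a C4-C1 bond order of 1.47. The terminal alkene keeps a C5-C3 bond order of 1.53.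

B: How far along is the step at that point?

A: C2-C5 has covered 34% of the way to its product bond order, and C1-C3 has covered 38% of the way to its product bond order. The two forming bonds have made 36% of their change in bond order on average. The path has a single stage, and along the path C1-C3 and C2-C5 change together. At the transition state, C1-C3 and C2-C5 are about equally far along. The blind forecast that the transition state would be central does not hold: the saddle point is early.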